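Student: When people quote the barrier for a step like this one, which number do they mean, and how high is it here?

Tutor: Let us begin with the drawing: `C[N:9]([SiH3:3])[C:5](c1c(F)c(F)c(F)c(F)c1F)=[O:4]>>C/[N:9]=[C:5](\c1c(F)c(F)c(F)c(F)c1F)[O:4][SiH3:3]`. N9 carries a methyl group and a silyl group, and it is bonded to C5. C5 carries a pentafluorophenyl ring and a double bond to O4. As drawn, from left to right, this step is a 1,3-shift of a silyl group from nitrogen to oxygen. Si3-N9 breaks, Si3-O4 forms, C5-O4 drops to a single bond, and N9-C5 rises to a double bond.

Before any numbers, take a forecast made from the structures alone. The forecaster pictured silicon bridging nitrogen and oxygen at once. The forecaster thought that silicon would tolerate this bridging, but that the tight geometry would cost energy, and it mistakenly added a cost for rehybridizing the carbonyl carbon, which is sp2 in both reactant and product. The forecaster reasoned that the stronger silicon-oxygen bond would outweigh the loss of the carbonyl group. It expected the product to lie below the reactant. It expected the electron-poor ring to push the shift slightly further that way.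

Now to your question. One saddle point carries several correct numbers, so we need a convention: barriers are counted from the reactant at its lowest located minimum; unless something else is named they are given in electronic energy, in the gas phase, at ωB97M-V/def2-TZVP//B3LYP-D3(BJ)/def2-SVP. On that footing the calculation gives a barrier of 12.9 kcal/mol in electronic energy above the reactant at its lowest located minimum at ωB97M-V/def2-TZVP//B3LYP-D3(BJ)/def2-SVP in the gas phase. The blind forecast of 27.0 kcal/mol for the barrier in electronic energy above the reactant at its lowest located minimum at ωB97M-V/def2-TZVP//B3LYP-D3(BJ)/def2-SVP in the gas phase was 14.1 kcal/mol too high.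

Next we walk through the kinds of energy. Zero-point vibrations come in with a barrier of 12.5 kcal/mol in electronic energy with zero-point energy above the reactant at its lowest located minimum at ωB97M-V/def2-TZVP//B3LYP-D3(BJ)/def2-SVP in the gas phase. The enthalpy of activation is the enthalpy difference between the transition state and the reactant, which brings thermal energy and the pressure-volume term into the count. Here we find a barrier of 12.0 kcal/mol in enthalpy above the reactant at its lowest located minimum at ωB97M-V/def2-TZVP//B3LYP-D3(BJ)/def2-SVP in the gas phase. Free energy then stands as a barrier of 13.2 kcal/mol in free energy (harmonic, 1 atm) above the reactant at its lowest located minimum at ωB97M-V/def2-TZVP//B3LYP-D3(BJ)/def2-SVP in the gas phase. The treatment of low modes is a further choice, and it gives a barrier of 13.0 kcal/mol in free energy (low modes after Grimme, 1 atm) above the reactant at its lowest located minimum at ωB97M-V/def2-TZVP//B3LYP-D3(BJ)/def2-SVP in the gas phase. The standard state is the remaining choice, with a barrier of 13.2 kcal/mol in free energy (harmonic, 1 M) above the reactant at its lowest located minimum at ωB97M-V/def2-TZVP//B3LYP-D3(BJ)/def2-SVP in the gas phase and a barrier of 13.0 kcal/mol in free energy (low modes after Grimme, 1 M) above the reactant at its lowest located minimum at ωB97M-V/def2-TZVP//B3LYP-D3(BJ)/def2-SVP in the gas phase.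

The count has a starting point too, and a second one yields a barrier of 12.9 kcal/mol in electronic energy above the minimum at the reactant end of the path at ωB97M-V/def2-TZVP//B3LYP-D3(BJ)/def2-SVP in the gas phase.

Finally, where does the step lead? The path shows a reaction energy of 4.7 kcal/mol in electronic energy between the minima at the two ends of the path at B3LYP-D3(BJ)/def2-SVP in the gas phase. The calculation also has a reaction energy of 2.5 kcal/mol in electronic energy between the minima at the two ends of the path at ωB97M-V/def2-TZVP//B3LYP-D3(BJ)/def2-SVP in the gas phase. Last comes a reaction energy of 2.6 kcal/mol in electronic energy between the separate, relaxed molecules of the two sides at ωB97M-V/def2-TZVP//B3LYP-D3(BJ)/def2-SVP in the gas phase. The blind forecast of -4.0 kcal/mol for the reaction energy in electronic energy between the separate, relaxed molecules of the two sides at ωB97M-V/def2-TZVP//B3LYP-D3(BJ)/def2-SVP in the gas phase was 6.6 kcal/mol too low.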